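`Fc1c(F)c(F)c([C:2]([CH:5]=[C:9]=[O:10])=[O:8])c(F)c1F.CO[C:7]#[CH:3]>>CO[c:7]1[o:8][c:2](-c2c(F)c(F)c(F)c(F)c2F)[cH:5][c:9](=[O:10])[cH:3]1`

`COc1ccc([C:2](=[O:8])[CH:5]=[C:9]=[O:10])cc1.CO[C:7]#[CH:3]>>COc1ccc(-[c:2]2[o:8][c:7](OC)[cH:3][c:9](=[O:10])[cH:5]2)cc1`

Taken from left to right as drawn, each of the two reactions is a [4+2] cycloaddition of an alpha-oxoketene with an alkyne to a 4H-pyran-4-one.

Both reactions have the same alkyne on the left-hand side, with C7 triple-bonded to C3 and a methoxy group on C7, and both have the same atom chain in the alpha-oxoketene: O8 double-bonded to C2, C2 singly bonded to C5, C5 double-bonded to C9 and C9 double-bonded to O10. The right-hand side of each reaction is a single molecule with a six-membered ring. Its ring atoms, in sequence, are O8, C2, C5, C9, C3 and C7, and O10 stands outside the ring on C9. Two bonds are new on the right-hand side of both reactions: O8-C7 and C9-C3. No connection between two atoms is gone. O8-C2 drops to a single bond, C5-C9 drops to a single bond, and the triple bond C7-C3 becomes a double bond. C2-C5 rises to a double bond. The one changed group sits on C2: the pentafluorophenyl member carries a pentafluorophenyl ring there, the 4-methoxyphenyl member a 4-methoxyphenyl ring. On both sides of each reaction the group is bonded directly to C2, an atom whose bonds change. C2 is next to O8, one end of the new bond O8-C7, and is itself an end of neither new bond. In the pentafluorophenyl group the five fluorine atoms stand on the five ring carbons not bonded to C2; in the 4-methoxyphenyl group the methoxy oxygen stands on the ring carbon opposite the one bonded to C2.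

Which member has the lower, that is the more negative, reaction energy is said only for differences above 1.0 kcal/mol; only the level changes; the reaction energies stay electronic and in the gas phase; the four numbers rest on the structures optimised at B3LYP-D3(BJ)/def2-SVP; right-hand side less left-hand side, taken between the separate, relaxed molecules of the two sides: that is either member's reaction energy. The pentafluorophenyl member's reaction energy at M06-2X/def2-TZVP amounts to -70.7 kcal/mol, the 4-methoxyphenyl member's to -68.0 kcal/mol; the two differ by 2.7 kcal/mol, with the pentafluorophenyl member the lower. For the reaction energy at ωB97M-V/def2-TZVP the calculation returns -71.3 kcal/mol for the pentafluorophenyl member and -68.3 kcal/mol for the 4-methoxyphenyl member; the pentafluorophenyl member's reaction energy is the lower of the two, by 3.0 kcal/mol. Run the 4-methoxyphenyl member's reaction forwards and the pentafluorophenyl member's backwards, on paper: the energy of that exchange is the 4-methoxyphenyl member's reaction energy less the pentafluorophenyl member's. Between M06-2X/def2-TZVP and ωB97M-V/def2-TZVP the shifts in reaction energy are -0.6 kcal/mol for the pentafluorophenyl member, -0.3 kcal/mol for the 4-methoxyphenyl member; the difference reads +2.7 kcal/mol at M06-2X/def2-TZVP and +3.0 kcal/mol at ωB97M-V/def2-TZVP and so changes by 0.3 kcal/mol. For this class the count runs over 335 pairs, which draw on 231 reactions: this change of level shifts a reaction energy by 0.5 kcal/mol and the difference within a pair by 0.3 kcal/mol, median sizes; in eight pairs out of ten the difference changes by at most 0.6 kcal/mol; of 215 pairs with a lower member at M06-2X/def2-TZVP, that member is still the lower at ωB97M-V/def2-TZVP in 203, the other one in none, and the call is too close in 12; this pair is one of the pairs counted for the class. If a pair is a new one of this class, carry the difference at M06-2X/def2-TZVP over unchanged; eight times out of ten the difference at ωB97M-V/def2-TZVP lies within 0.6 kcal/mol of that; in 203 of the 215 ranked pairs the lower member stays the same; single reaction energies are shifted more, but less than twice as much: 0.5 kcal/mol against 0.3 kcal/mol in the median; what is measured is the change of level, not the error of either level. In this pair the difference changes by 0.3 kcal/mol, within the rule's 0.6 kcal/mol; the ranking is the same both times: the pentafluorophenyl member lies lower at M06-2X/def2-TZVP and at ωB97M-V/def2-TZVP.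

How often such an estimate holds was counted on some computed cases of the class; for further cases it may hold less often.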